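The allyl member is `C=CC[N+:9](=[CH2:7])[O-:5].N#C/[CH:1]=[CH:6]\C#N>>C=CC[N:9]1[CH2:7][C@@H:1](C#N)[C@@H:6](C#N)[O:5]1`, and the ethyl member is `CC[N+:9](=[CH2:7])[O-:5].N#C/[CH:1]=[CH:6]\C#N>>CC[N:9]1[CH2:7][C@H:1](C#N)[C@H:6](C#N)[O:5]1`.

The pair shown is made of two reactions of a single class: from left to right as drawn, a 1,3-dipolar cycloaddition of a nitrone to an alkene each time.

What stays the same in both reactions is the alkene on the left-hand side, in which C1 and C6 each bear one cyano group, and the core of the nitrone beside it, where N9 carries O5 and the methylene carbon C7. N9 bears a formal positive charge and O5 a formal negative charge. On the right-hand side of each reaction stands one molecule, with a ring of five atoms running from N9 through C7, C1, C6 and O5 back to N9; N9 and O5 carry no formal charge there. The right-hand side has two bonds that the left-hand side lacks: the new bond C7-C1 and the new bond O5-C6. The double bonds between C7 and N9 and between C1 and C6 are gone: each drops to a single bond. The one group that is changed is the group on N9: in the allyl member an allyl group, a chain of three carbons ending in a carbon-carbon double bond, and in the ethyl member an ethyl group, a saturated chain of two carbons. On the left-hand side this group sits directly on N9, an atom of the bond C7-N9; on the right-hand side it sits on the ring atom N9, next to C7 and O5.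

Two reaction energies within 1.0 kcal/mol of each other are too close to call; otherwise the more negative one is named as the lower; what is compared throughout is the electronic reaction energy at B3LYP-D3(BJ)/def2-SVP; for both members the reaction energy is taken between the separate, relaxed molecules of the two sides, right-hand side less left-hand side; structures are not part of the comparison: reactants and products are the gas-phase ones in both media.

The allyl member's reaction energy in the gas phase amounts to -26.6 kcal/mol, the ethyl member's to -24.4 kcal/mol; the two differ by 2.2 kcal/mol, with the allyl member the lower.

The reaction energies in a conductor-like polarizable continuum model of acetonitrile are -23.3 kcal/mol (the allyl member) and -20.7 kcal/mol (the ethyl member), so that the allyl member lies 2.6 kcal/mol lower.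

The difference, the ethyl member's reaction energy less the allyl member's, is itself a reaction energy: that of a formal exchange, the ethyl member's reaction run forwards and the allyl member's run backwards.

On going from the gas phase to the conductor-like model of acetonitrile the reaction energy of the allyl member shifts by +3.3 kcal/mol, the one of the ethyl member by +3.7 kcal/mol: the difference goes from +2.2 kcal/mol to +2.6 kcal/mol, a change of 0.4 kcal/mol.

For 286 pairs from 353 reactions of the class, signs aside, the median is 3.9 kcal/mol for a reaction energy's shift and 0.7 kcal/mol for a difference's change, and 1.4 kcal/mol bounds the change in eight pairs out of ten; for the 195 pairs that can be ranked in the gas phase, the ranking in the conductor-like model of acetonitrile is the same in 161, reversed in none and too close to call in 34; this pair was itself counted.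

In the case of one more pair from this class, the difference in the gas phase is kept as the estimate in the conductor-like model of acetonitrile, with 1.4 kcal/mol either way covering eight cases out of ten; the lower member stays the lower in 161 of 195 pairs that can be ranked; single reaction energies are shifted at least twice as much, 3.9 kcal/mol against 0.7 kcal/mol in the median; agreement between the two settings is counted; the accuracy of the continuum model is a separate matter.

This pair's own difference changes by 0.4 kcal/mol between the two settings, within the rule's 1.4 kcal/mol; the ranking is the same both times: the allyl member lies lower in the gas phase and in the conductor-like model of acetonitrile.

How often such an estimate holds was counted on some computed cases of the class; for further cases it may hold less often.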